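`CCOc1cccc(-[n:3]2[n:6][n:4][c:9](C)[n:7]2)c1`

The reactant is built on a five-membered ring of four nitrogen atoms and one carbon atom. N3 carries the aryl group, a benzene ring with an ethoxy group meta to the point of attachment, and C9 carries a methyl group. N7 is the one ring atom between N3 and C9 on one side; N6 and N4 are the two ring atoms between them on the other side, with N6 bonded to N3 and N4 bonded to C9. The reaction as drawn is `CCOc1cccc(-[n:3]2[n:6][n:4][c:9](C)[n:7]2)c1>>CCOc1cccc([N-:3][N+:7]#[C:9]C)c1.[N:6]#[N:4]`. As drawn, from left to right, this step is a loss of dinitrogen from a 2,5-disubstituted tetrazole to a nitrile imine. Two bonds break, C9-N4 and N3-N6, and the pair N6 and N4 departs as dinitrogen. N6 remains bonded to N4 on both sides of the arrow, and that bond becomes a triple bond. N7 keeps both of its neighbours, and the aryl group therefore stays on N3 and the methyl group on C9. In the drawn organic product, N3 has a formal negative charge, N7 has a formal positive charge, and C9 is joined to N7 by a triple bond. The drawings leave open how high the climb is, where the transition state lies on the path, and in what order the two bonds go.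

Energies and bond orders come next. Barriers are counted from the minimum at the reactant end of the path; unless something else is named they are given in electronic energy, in the gas phase, at B3LYP-D3(BJ)/def2-SVP. Along the path, the bond orders are of Wiberg's kind, in the IAO basis. For C9-N4 and N3-N6, the calculation finds that at 3% of the stretch of the path in which the bonds change the electronic energy at B3LYP-D3(BJ)/def2-SVP in the gas phase is 12.3 kcal/mol above the minimum at the reactant end of the path, with C9-N4 at 1.37 Å (bond order 1.27), N3-N6 at 1.46 Å (1.13). The path runs in one stage. Where does the transition state lie? The transition state comes at 59% of the stretch of the path in which the bonds change. Judged by how far the bond changes have come, the transition state is late. The computed saddle point again calls for a look at C9-N4 and N3-N6: at 59% of the stretch of the path in which the bonds change the electronic energy at B3LYP-D3(BJ)/def2-SVP in the gas phase is 39.7 kcal/mol above the minimum at the reactant end of the path, with C9-N4 at 1.78 Å (bond order 0.54), N3-N6 at 2.18 Å (0.31). The point at 59% of that stretch is not the path's end: its energy stands 20.8 kcal/mol above the minimum at the product end of the path. The calculation gives a reaction energy in electronic energy between the minima at the two ends of the path at B3LYP-D3(BJ)/def2-SVP in the gas phase that comes to 18.9 kcal/mol.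

How high is the climb from the reactant? The path itself comes to a barrier of 39.7 kcal/mol in electronic energy above the minimum at the reactant end of the path at B3LYP-D3(BJ)/def2-SVP in the gas phase. Beside it stands a barrier of 47.1 kcal/mol in electronic energy above the minimum at the reactant end of the path at ωB97M-V/def2-TZVP//B3LYP-D3(BJ)/def2-SVP in the gas phase. Do the two bonds break together or one after the other? Along the path C9-N4 lags behind N3-N6. N3-N6 reaches half of its change at 32% of the stretch of the path in which the bonds change, and C9-N4 reaches half of its change at 54% of that stretch.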